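`CC/[CH:3]=[N+:6](/C)[CH2-:4].CS[C:8]#[CH:5]`

Five atoms form the ring in which the bonds change: C3, N6 and C4 from one partner, C5 and C8 from the other. A sceptic starts from the drawing, the one thing here that can be checked by eye, and reads it label by label. The step as drawn is `CC/[CH:3]=[N+:6](/C)[CH2-:4].CS[C:8]#[CH:5]>>CC[C@@H:3]1[N:6](C)[CH2:4][C:8](SC)=[CH:5]1`.

The step drawn here, read from left to right, is a 1,3-dipolar cycloaddition of an azomethine ylide to an alkyne.

Take the left side atom by atom. In `[CH2-:4]/[N+:6](C)=[CH:3]\CC`, N6 bears a formal positive charge and a methyl group, C4 is a methylene end with a formal negative charge, and C3 carries an ethyl group and a hydrogen atom and is joined to N6 by a double bond. In `[CH:5]#[C:8]SC`, C8 bears the methylthio group, C5 bears a hydrogen atom, and a triple bond joins the two.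

Now the right side, checked the same way. C3-C5 is a new bond and C4-C8 is a new bond. C3-N6 drops to a single bond. C5-C8 is a double bond in the ring as drawn. The methylthio group stays on C8, which is now bonded to C4; the ethyl group stays on C3, which is now bonded to C5. N6 keeps its methyl group, and the formal charges on N6 and C4 are gone from the drawing.

All of that is connectivity. Energies and distances have to come from the calculation, and its terms need stating at the outset. The level is B3LYP-D3(BJ)/def2-SVP in the gas phase and the energies are given in electronic energy, unless something else is named; a barrier is counted from the complex of the two partners. The bond orders are of Wiberg's kind, in the IAO basis and the charges are IAO charges.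

Where does the transition state lie? The transition state lies at 18% of the stretch of the path in which the bonds change.

How high does it stand? The climb comes out as a barrier in electronic energy above the complex of the two partners at B3LYP-D3(BJ)/def2-SVP in the gas phase that comes to 1.5 kcal/mol. Beside it stands a barrier in electronic energy above the complex of the two partners at ωB97M-V/def2-TZVP//B3LYP-D3(BJ)/def2-SVP in the gas phase that comes to 2.3 kcal/mol.

Along the path the bonds change in one stage.

How far apart are C3 and C5, and C4 and C8, around the middle of that stretch? At 51% of the stretch of the path in which the bonds change the electronic energy at B3LYP-D3(BJ)/def2-SVP in the gas phase is 9.0 kcal/mol below the complex of the two partners, with C3-C5 at 2.06 Å (bond order 0.60), C4-C8 at 2.25 Å (0.50).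

And what separates the same two pairs of atoms close to the limit of the stretch? At 98% of that stretch the energy is -62.0 kcal/mol, with C3-C5 at 1.58 Å (bond order 0.96), C4-C8 at 1.59 Å (0.95).

At 98% of that stretch the path is not yet at its end: the energy there lies 17.7 kcal/mol above the minimum at the product end of the path. The calculation gives a -79.7 kcal/mol reaction energy in electronic energy between the minima at the two ends of the path at B3LYP-D3(BJ)/def2-SVP in the gas phase.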